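`O=[S@@:6]1[CH2:3][C:8](c2cccnc2)=[CH:4][CH2:2][O:7]1`

A: Start with the ring in which the bonds change: S6, C3, C8, C4, C2 and O7, six atoms. The whole step as drawn is `O=[S@@:6]1[CH2:3][C:8](c2cccnc2)=[CH:4][CH2:2][O:7]1>>O=[S:6]=[O:7].c1cncc([C:8](=[CH2:3])[CH:4]=[CH2:2])c1`.

B: What sits on that ring?

A: S6 bears a second oxygen outside the ring, so it is bonded to C3, O7 and that oxygen. C8 bears a pyridine ring and is joined to C4 by the double bond of the ring. C4 lies between C8 and C2. C3 and C2 are the two methylene carbons, and each is bonded to a heteroatom of the ring.

B: Which bonds go?

A: C3-S6 breaks and C2-O7 breaks. Both lie in the ring, and they touch the sulfur-oxygen unit on its two sides, so the ring comes apart at two places. S6 leaves with O7 and the outer oxygen as `O=S=O`, and the four chain carbons stay joined in `C=CC(=C)c1cccnc1`.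

B: And what happens inside those four carbons?

A: C8-C4 drops to a single bond. C3-C8 rises to a double bond, and C4-C2 rises to a double bond. The ring as drawn holds one carbon-carbon double bond and the open chain holds two. O7-S6 rises to a double bond as well. The pyridine ring stays on C8.

B: As drawn, from left to right, this step is a retro-hetero-Diels-Alder loss of sulfur dioxide from a sultine to a diene.

A: Let us fix how we count. Energies are given in electronic energy at B3LYP-D3(BJ)/def2-SVP in the gas phase, unless something else is named, and a barrier is counted from the minimum at the reactant end of the path. The path computed for this step runs through the exo saddle point, though the endo one is lower in energy. The bond orders are of Wiberg's kind, in the IAO basis and the charges are IAO charges.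

B: Then follow the path. C3-S6 and C2-O7 are the bonds to watch: where do they stand on the climb?

A: 26% into the stretch of the path in which the bonds change, the electronic energy at B3LYP-D3(BJ)/def2-SVP in the gas phase stands at 15.8 kcal/mol above the minimum at the reactant end of the path; C3-S6 is 2.17 Å long (bond order 0.57), C2-O7 is 1.81 Å long (0.60).

B: Where does the transition state lie?

A: The transition state lies at 39% of the stretch of the path in which the bonds change.

B: How far have the bond changes come there?

A: Judged by how far the bond changes have come at the transition state, 54% on average (under 40% early, over 60% late), the transition state is central; the per cent of the stretch says where it lies on the way, which is another measure.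

B: How high does the transition state stand?

A: The calculation finds an 18.2 kcal/mol barrier in electronic energy above the minimum at the reactant end of the path at B3LYP-D3(BJ)/def2-SVP in the gas phase. Beside it stands a 23.0 kcal/mol barrier in electronic energy above the minimum at the reactant end of the path at ωB97M-V/def2-TZVP//B3LYP-D3(BJ)/def2-SVP in the gas phase. Along the path the bonds change in one stage.

B: Beyond the transition state, take C3-S6 and C2-O7 once again: where are they now?

A: 51% into the stretch of the path in which the bonds change, the electronic energy at B3LYP-D3(BJ)/def2-SVP in the gas phase stands at 17.0 kcal/mol above the minimum at the reactant end of the path; C3-S6 is 2.35 Å long (bond order 0.32), C2-O7 is 2.15 Å long (0.23). At 51% of that stretch the path is not yet at its end: the energy there lies 9.7 kcal/mol above the minimum at the product end of the path. The step has a reaction energy of 7.3 kcal/mol in electronic energy between the minima at the two ends of the path at B3LYP-D3(BJ)/def2-SVP in the gas phase.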